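`C=[C:8](O)[C:7](=[O:2])/[C:6](O)=[C:9](\C)N`

Two sigma bonds carry this step: C8-C9 forms and C7-C8 breaks. In the reactant `C=[C:8](O)[C:7](=[O:2])/[C:6](O)=[C:9](\C)N` the vinyl carbon C8, which bears a hydroxyl group and a terminal methylene end, is attached to the carbonyl carbon C7. C7 is joined in turn to C6, and C6 is double-bonded to C9, the carbon that holds the methyl and the amino group. The chain C8, C7, C6, C9 is therefore continuous, and the hydroxyvinyl group has to leave one end of it and arrive at the other end. In the product `C=[C:8](O)[C@@:9](C)(N)[C:6](O)=[C:7]=[O:2]` C9 has four single bonds and is a stereocentre. C6-C9 drops to a single bond. C7-C6 rises to a double bond. C7 has given up its substituent and stands between C6 and O2 with a double bond on either side. At the saddle point the atoms C8, C7, C6 and C9 form a four-membered ring, and the bond C7-O2 lies outside that ring.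

The structures of the saddle point and of the minima on both sides were optimised at B3LYP-D3(BJ)/def2-SVP in the gas phase; every other level is a single-point energy on these structures. How high is the barrier for moving a carbon group across this chain? How does the product lie in energy against the reactant? How far does each number differ among the levels? One convention covers the energies: barriers are counted from the minimum at the reactant end of the path; unless something else is named they are given in electronic energy, in the gas phase, at B3LYP-D3(BJ)/def2-SVP.

For the geometry's own level the calculation finds a barrier in electronic energy above the minimum at the reactant end of the path at B3LYP-D3(BJ)/def2-SVP in the gas phase that comes to 69.7 kcal/mol. The product end of the path is described by a reaction energy in electronic energy between the minima at the two ends of the path at B3LYP-D3(BJ)/def2-SVP in the gas phase that comes to 29.6 kcal/mol. What does the dispersion term contribute? With the term left out, the single points yield a barrier in electronic energy above the minimum at the reactant end of the path at B3LYP/def2-SVP//B3LYP-D3(BJ)/def2-SVP in the gas phase that comes to 70.7 kcal/mol, alongside a reaction energy in electronic energy between the minima at the two ends of the path at B3LYP/def2-SVP//B3LYP-D3(BJ)/def2-SVP in the gas phase that comes to 30.6 kcal/mol. As for the difference, at B3LYP-D3(BJ)/def2-SVP, in electronic energy, the D3(BJ) dispersion term moves the barrier, counted from the minimum at the reactant end of the path, by 0.9 kcal/mol, which counts as about the same.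

Next come the two levels with the triple-zeta basis set. The Minnesota level has a barrier in electronic energy above the minimum at the reactant end of the path at M06-2X/def2-TZVP//B3LYP-D3(BJ)/def2-SVP in the gas phase that comes to 72.4 kcal/mol. Set against the starting level, going from B3LYP-D3(BJ)/def2-SVP to M06-2X/def2-TZVP//B3LYP-D3(BJ)/def2-SVP, in electronic energy in the gas phase, raises the barrier, counted from the minimum at the reactant end of the path, by 2.7 kcal/mol. Its value for the product side is a reaction energy in electronic energy between the minima at the two ends of the path at M06-2X/def2-TZVP//B3LYP-D3(BJ)/def2-SVP in the gas phase that comes to 25.1 kcal/mol.

The range-separated level remains. Here the computed climb is a barrier in electronic energy above the minimum at the reactant end of the path at ωB97M-V/def2-TZVP//B3LYP-D3(BJ)/def2-SVP in the gas phase that comes to 71.4 kcal/mol. The two ends of the path are separated by a reaction energy in electronic energy between the minima at the two ends of the path at ωB97M-V/def2-TZVP//B3LYP-D3(BJ)/def2-SVP in the gas phase that comes to 24.4 kcal/mol. For the barrier, going from B3LYP-D3(BJ)/def2-SVP to ωB97M-V/def2-TZVP//B3LYP-D3(BJ)/def2-SVP, in electronic energy in the gas phase, raises the barrier, counted from the minimum at the reactant end of the path, by 1.7 kcal/mol.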